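I start with the ring of the reacting atoms at the saddle point, six atoms, in the reaction `C[C:6](=[CH2:5])[C:8](F)=[CH2:3].Clc1ccc(C[CH:1]=[O:7])cc1>>C[C:6]1=[C:8](F)[CH2:3][O:7][C@@H:1](Cc2ccc(Cl)cc2)[CH2:5]1`. Going round that ring, I read C5, C6, C8, C3, O7 and C1. C5 and C3 are the two methylene ends of the diene. C6 carries the methyl group and C8 carries the fluorine. C1 and O7 are the carbon and the oxygen of the aldehyde group, and C1 also bears a benzyl group with chlorine on its ring.

The step drawn here, read from left to right, is a hetero-Diels-Alder reaction of a diene with a heterodienophile.

I write down the changes now. Two bonds form: C5-C1 and C3-O7. C6-C8 rises to a double bond. C5-C6 drops to a single bond. C8-C3 drops to a single bond. C1-O7 drops to a single bond. The saddle point is endo.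

The saddle point and the minima on both sides were optimised at B3LYP-D3(BJ)/def2-SVP. Every other level is a single point on those structures. How high is the barrier? How far does its number differ from level to level? And what is the reaction energy at each level?

One convention comes now: unless something else is named, barriers are counted from the separated molecules and given in electronic energy, in the gas phase, at B3LYP-D3(BJ)/def2-SVP.

I take the shifts before any barrier, and I begin with the dispersion term. At B3LYP-D3(BJ)/def2-SVP, in electronic energy, the D3(BJ) dispersion term lowers the barrier, counted from the separated molecules, by 7.8 kcal/mol.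

Next question: what does a change of basis set do? From B3LYP-D3(BJ)/def2-SVP to B3LYP-D3(BJ)/6-31G(d)//B3LYP-D3(BJ)/def2-SVP the barrier, counted from the separated molecules, moves by 0.7 kcal/mol: the two values count as about the same; both barriers are in electronic energy in the gas phase.

And a different functional on that basis set? From B3LYP-D3(BJ)/def2-SVP to M06-2X/6-31G(d)//B3LYP-D3(BJ)/def2-SVP the barrier, counted from the separated molecules, rises by 2.7 kcal/mol; both barriers are in electronic energy in the gas phase.

I keep that functional and take the triple-zeta basis set. From B3LYP-D3(BJ)/def2-SVP to M06-2X/def2-TZVP//B3LYP-D3(BJ)/def2-SVP the barrier, counted from the separated molecules, rises by 6.9 kcal/mol; both barriers are in electronic energy in the gas phase.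

One level remains. From B3LYP-D3(BJ)/def2-SVP to PBE0-D3(BJ)/def2-TZVP//B3LYP-D3(BJ)/def2-SVP the barrier, counted from the separated molecules, rises by 1.2 kcal/mol; both barriers are in electronic energy in the gas phase.

Now the barriers themselves, in the same order of levels. Keeping the structures of the saddle point and of the minima on both sides as B3LYP-D3(BJ)/def2-SVP gave them, the barrier in electronic energy above the separated molecules in the gas phase is 20.7 kcal/mol at B3LYP-D3(BJ)/def2-SVP, 28.5 kcal/mol at B3LYP/def2-SVP, 20.0 kcal/mol at B3LYP-D3(BJ)/6-31G(d), 23.4 kcal/mol at M06-2X/6-31G(d), 27.6 kcal/mol at M06-2X/def2-TZVP and 21.9 kcal/mol at PBE0-D3(BJ)/def2-TZVP.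

The reaction energies get their own list, and I keep the order. For the geometry's own level I write down a reaction energy of -27.8 kcal/mol in electronic energy between the separate, relaxed molecules of the two sides at B3LYP-D3(BJ)/def2-SVP in the gas phase. Next I note a reaction energy of -21.4 kcal/mol in electronic energy between the separate, relaxed molecules of the two sides at B3LYP/def2-SVP//B3LYP-D3(BJ)/def2-SVP in the gas phase. The third entry is a reaction energy of -27.8 kcal/mol in electronic energy between the separate, relaxed molecules of the two sides at B3LYP-D3(BJ)/6-31G(d)//B3LYP-D3(BJ)/def2-SVP in the gas phase. The fourth entry is a reaction energy of -33.8 kcal/mol in electronic energy between the separate, relaxed molecules of the two sides at M06-2X/6-31G(d)//B3LYP-D3(BJ)/def2-SVP in the gas phase. Then comes a reaction energy of -28.2 kcal/mol in electronic energy between the separate, relaxed molecules of the two sides at M06-2X/def2-TZVP//B3LYP-D3(BJ)/def2-SVP in the gas phase. I close the list with a reaction energy of -31.2 kcal/mol in electronic energy between the separate, relaxed molecules of the two sides at PBE0-D3(BJ)/def2-TZVP//B3LYP-D3(BJ)/def2-SVP in the gas phase.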